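Read this one the way you read any ring-forming scheme, starting with what sits on the carbons that have to bond: `C=C/[CH:1]=[N+:8](\C)[CH2-:7].C[C:5]#[C:2]c1ncco1>>C=C[C@@H:1]1[N:8](C)[CH2:7][C:5](C)=[C:2]1c1ncco1`. One partner is `C=C/[CH:1]=[N+:8](/[CH2-:7])C`, the same in all five members. Its N8 stands between C1 and C7 and carries a methyl group. C1 bears a vinyl group and one hydrogen, while C7 is a bare methylene end. As drawn, N8 has the plus charge and C7 the minus charge. The other partner is an alkyne with a methyl group on C5 and, on C2, the group that changes from member to member. Two bonds form, C1-C2 and C7-C5. The product, here `C=C[C@H:1]1[C:2](c2ncco2)=[C:5](C)[CH2:7][N:8]1C`, has a ring of five atoms: C1, C2, C5, C7 and N8. In that ring C2 and C5 are joined by a double bond, C1-N8 has dropped from a double to a single bond, and C1 keeps the vinyl group.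

The five alkynes are `C[C:5]#[C:2]c1ncco1` in the oxazol-2-yl member, `C[C:5]#[C:2]C(F)F` in the difluoromethyl member, `C[C:5]#[C:2]c1ccco1` in the 2-furyl member, `C[C:5]#[C:2]c1ccoc1` in the 3-furyl member and `C[C:5]#[C:2]CC#N` in the cyanomethyl member. They fall into two groups as drawn. Three put a ring carbon directly on C2. In the oxazol-2-yl group that carbon is bonded to both the ring nitrogen and the ring oxygen, in the 2-furyl group it is bonded to the ring oxygen, and in the 3-furyl group it has no bond to oxygen. The other two put an open-chain saturated carbon on C2. In the difluoromethyl group that carbon bears two fluorines, and in the cyanomethyl group it is a methylene bearing a cyano group.

The forecaster reasoned that the barrier would depend mainly on how low the empty orbital of the alkyne lay and how well the group on C2 could conjugate at the transition state. The forecaster expected that the oxazol-2-yl group would both conjugate and pull density from the alkyne and so give the lowest barrier. The 2-furyl group should conjugate too, but the forecaster thought that its ring oxygen would donate into the attached position and leave it second. The difluoromethyl group should offer no conjugation, and the forecaster judged that its two fluorines would pull hard enough to put it in the middle. The forecaster reasoned that the 3-furyl group would conjugate only weakly and pull less, so it should come next. The forecaster expected that the cyanomethyl group would have the highest barrier, since its methylene should blunt the pull of the cyano group.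

Now for the climb to the transition state. For the energies that follow, unless something else is named, an energy here is an electronic energy at ωB97M-V/def2-TZVP on geometries from B3LYP-D3(BJ)/def2-SVP in the gas phase and a barrier is counted from the complex of the two partners. The blind forecast that the barriers would rise in the order the oxazol-2-yl member, the 2-furyl member, the difluoromethyl member, the 3-furyl member and the cyanomethyl member does not hold: in rising order of the barrier in electronic energy above the complex of the two partners at ωB97M-V/def2-TZVP//B3LYP-D3(BJ)/def2-SVP in the gas phase: the difluoromethyl member, 5.3 kcal/mol, and the oxazol-2-yl member, 6.0 kcal/mol, about the same; the 2-furyl member, 7.1 kcal/mol, and the cyanomethyl member, 7.8 kcal/mol, and the 3-furyl member, 8.0 kcal/mol, about the same. Across the five partners that comes to a range of 2.7 kcal/mol between the lowest and the highest value of the barrier in electronic energy above the complex of the two partners at ωB97M-V/def2-TZVP//B3LYP-D3(BJ)/def2-SVP in the gas phase in the series. Beside it stands a range of 2.0 kcal/mol between the lowest and the highest value of the barrier in electronic energy above the complex of the two partners at B3LYP-D3(BJ)/def2-SVP in the gas phase in the series.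

Now the reaction energies, taken from one end of the path to the other. In rising order of the reaction energy in electronic energy between the minima at the two ends of the path at ωB97M-V/def2-TZVP//B3LYP-D3(BJ)/def2-SVP in the gas phase: the oxazol-2-yl member, -77.4 kcal/mol; the 2-furyl member, -75.9 kcal/mol, and the difluoromethyl member, -75.9 kcal/mol, about the same; the 3-furyl member, -73.8 kcal/mol, and the cyanomethyl member, -73.7 kcal/mol, about the same. Does the reaction energy go along with the barrier here?

Among the five members, in every pair that differs in both, the lower barrier in electronic energy above the complex of the two partners at ωB97M-V/def2-TZVP//B3LYP-D3(BJ)/def2-SVP in the gas phase goes with the lower reaction energy between the minima at the two ends of the path; in one further pair the barrier differs though the reaction energy does not.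

Next comes the transition state, where the reacting atoms form a ring of five atoms in all five members. For what follows, by bond order is meant the Wiberg bond order in the IAO basis, by charge the IAO charge, at B3LYP-D3(BJ)/def2-SVP. The transition state is early in all five members. A chemist drawing that structure wants the two distances between the partners, and the one to C2 is the one next to the varied group. In rising order of the length of C1-C2 at the transition state: the cyanomethyl member, 2.55 Å, and the difluoromethyl member, 2.57 Å, about the same; the oxazol-2-yl member, 2.70 Å; the 3-furyl member, 2.74 Å, and the 2-furyl member, 2.76 Å, about the same. And the C1-C2 distance at the transition state, does it go along with the barrier?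

Among the five members, in four of the five pairs that differ in both, the lower barrier in electronic energy above the complex of the two partners at ωB97M-V/def2-TZVP//B3LYP-D3(BJ)/def2-SVP in the gas phase goes with the shorter C1-C2 distance at the transition state, in the other one with the longer; in one further pair the barrier differs though that distance does not.

The other new bond deserves a look as well, and two partners from different groups make a good pair for it. C1-C2 at the transition state of the 2-furyl member, 2.76 Å, is longer than C7-C5, 2.31 Å. C7-C5 at the transition state of the cyanomethyl member, 2.36 Å, is shorter than C1-C2, 2.55 Å. C7-C5 in the remaining three members comes to C7-C5 at 2.33 Å at the transition state of the oxazol-2-yl member, C7-C5 at 2.37 Å at the transition state of the difluoromethyl member and C7-C5 at 2.32 Å at the transition state of the 3-furyl member.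

Bond orders give a second view of the same pair of partners. For the 2-furyl partner, C1-C2 has covered 11% of the way to its product bond order at the transition state of the 2-furyl member, and C7-C5 has covered 25% of the way to its product bond order. For the cyanomethyl partner, C1-C2 has covered 18% of the way to its product bond order at the transition state of the cyanomethyl member, and C7-C5 has covered 24% of the way to its product bond order.

C2 is the atom that carries the varied group, and its charge is the next number to read across the five. In rising order of the charge on C2 at the transition state: the difluoromethyl member, -0.15 e; the oxazol-2-yl member, -0.12 e, and the 2-furyl member, -0.11 e, and the cyanomethyl member, -0.11 e, and the 3-furyl member, -0.10 e, about the same.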